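`CC(C)C[C@@:9]1([N:2](C)C)[N:3]=[N:7]1`

At C9 of `CC(C)C[C@@:9]1([N:2](C)C)[N:3]=[N:7]1` sit two groups: a dimethylamino group, attached through N2, and an isobutyl group, attached through its methylene carbon. The remaining two bonds of C9 go to N3 and N7, which are joined to each other by a double bond and carry no further substituent. The molecule thus holds a three-membered ring of one carbon atom and two nitrogen atoms. C9 has four neighbours, three of them nitrogen atoms, and bears no hydrogen. Next to it on the carbon side stands the methylene carbon, with two hydrogens, and beyond that a carbon that carries two methyl groups. On the nitrogen side, N2 carries two methyl groups and no hydrogen. No atom in the drawing has a formal charge. The step as drawn is `CC(C)C[C@@:9]1([N:2](C)C)[N:3]=[N:7]1>>CC(C)C[C:9][N:2](C)C.[N:3]#[N:7]`. As drawn, from left to right, this step is a loss of dinitrogen from a diazirine to a carbene. One molecule gives two: the carbene `CC(C)C[C:9][N:2](C)C` and dinitrogen, `[N:3]#[N:7]`. Two bonds break, C9-N3 and C9-N7, each a single bond from C9 to a ring nitrogen atom, and no new bond between two separate atoms is drawn. With both of these bonds gone, the ring is open and N3 and N7 leave as one molecule, still joined to each other. N3-N7 rises to a triple bond. C9 keeps two neighbours in the carbene, N2 and the methylene carbon of the isobutyl group, and it is the atom that has lost two bonds. C9-N2 is drawn as a single bond on both sides of the arrow. No hydrogen changes its place in the drawing. The isobutyl group and the two methyl groups on N2 pass into the carbene as they stand in the diazirine.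

Energies are electronic, at B3LYP-D3(BJ)/def2-SVP in the gas phase, counted from the minimum at the reactant end of the path; how far a bond has come means the share made of its change in Wiberg bond order between the path's two ends. This step's barrier is 17.0 kcal/mol and its reaction energy -17.3 kcal/mol. The saddle point in numbers: C9-N3 1.97 Å (bond order 0.53) and C9-N7 1.67 Å (bond order 0.74). At the saddle point the two breaking bonds have come 32% of their way on the mean; its class, 59 steps computed alike, has a median of 39%, with eight of ten from 31% to 42%: this step lies at the lower edge of that span, within a point of its end. Up to a reaction energy of +3.0 kcal/mol, their median, these steps make up the half with the lower reaction energies, with saddle points at a median of 34%; the other half at 41%: in this class the bonds have come less far at the saddle points of the steps with the lower reaction energies; this step is of the half with the lower reaction energies. Its class beside two others computed alike, in the order of their median reaction energies; each gives that median and the median of how far the bonds have come at the saddle points: 108 steps of the kind a 1,5-electrocyclisation of an N-vinyl nitrile imine: -39.9 kcal/mol, 26%; 246 steps of the kind a retro-Diels-Alder loss of carbon dioxide from the bicyclic adduct of a 2-pyrone and an alkene: -9.5 kcal/mol, 54%; this step's own class, 59 steps: +3.0 kcal/mol, 39%. On a next step of this step's class allow for 8 points to either side of the class's median: eight of ten or more of its steps lie within that; less far the lower that next step's reaction energy. At the more reliable ωB97M-V/def2-TZVP the median reaction energy for this step's class would be about -2 kcal/mol in place of +3.0 kcal/mol, so over half of the steps counted for it are downhill, not uphill. At ωB97M-V/def2-TZVP the median reaction energy for the 1,5-electrocyclisation of an N-vinyl nitrile imine would be about -51 kcal/mol in place of -39.9 kcal/mol.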